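When this diene meets this dinitrile, which of the two possible ring products has the transition state that is reached with the smaller climb?

Start with the structures. The diene is `C/[CH:7]=[CH:2]/[CH:4]=[CH2:6]`, a chain of four reacting carbons with a methyl group on C7 and a plain methylene end at C6. Its partner is `N#C/[CH:1]=[CH:5]/C#N`, an alkene whose two carbons, C1 and C5, each carry a cyano group, and the two cyano groups stand on opposite sides of the double bond. Bring the two ends of the diene to the two alkene carbons and a ring closes. C6-C1 forms and C7-C5 forms. C4-C2 rises to a double bond. C6-C4 drops to a single bond, C2-C7 drops to a single bond, and C1-C5 drops to a single bond. The product is a cyclohexene that bears a methyl group and two cyano groups on three neighbouring ring carbons.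

Here is the fork. Both paths make and change exactly the same bonds, and in both the reacting atoms form a ring of six atoms at the transition state. What differs is the arrangement at the new stereocentres. Path 2 ends at `C[C@H:7]1[CH:2]=[CH:4][CH2:6][C@H:1](C#N)[C@H:5]1C#N`. Path 1 ends at `C[C@H:7]1[CH:2]=[CH:4][CH2:6][C@@H:1](C#N)[C@@H:5]1C#N`. In both drawings the centre at C7 is written the same way, while the centres at C1 and C5 are both inverted from one product to the other. The two cyano groups keep their relation to each other, and it is their relation to the methyl group that changes.

That leaves several open questions. How far have the two new bonds come at each saddle point? Does the methyl group on C7 make one new bond run in front of the other? Do the two approaches spread charge differently over the reacting carbons? And how high is each barrier?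

Take the bonds to begin with; charges are IAO charges and bond orders are Wiberg bond orders in the IAO basis, at B3LYP-D3(BJ)/def2-SVP. On the general position of the saddle points, the transition state is early in both paths. For the two new bonds, the optimised structure indicates that C6-C1 and C7-C5 are about equally far along at the transition state of path 2. Setting one approach beside the other, the two paths are about the same in the share of its change in bond order that C6-C1 has made, the share of its change in bond order that C7-C5 has made, the charge on C6, the charge on C7, the charge on C1 and the charge on C5, all at the transition state.

Now the energies, and a word on conventions is due: energies are given in electronic energy at ωB97M-V/def2-TZVP//B3LYP-D3(BJ)/def2-SVP in the gas phase, unless something else is named, and a barrier is counted from the separated molecules. Set side by side, the barrier in electronic energy above the separated molecules at ωB97M-V/def2-TZVP//B3LYP-D3(BJ)/def2-SVP in the gas phase on path 1, 14.6 kcal/mol, and that on path 2, 14.8 kcal/mol, are about the same. The geometries have a method of their own, and there too the barriers can be read: the barrier in electronic energy above the separated molecules at B3LYP-D3(BJ)/def2-SVP in the gas phase on path 1, 9.2 kcal/mol, and that on path 2, 9.5 kcal/mol, are about the same.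

What about the products themselves? Both rings hold the same bonds and differ only in how the substituents are arranged around the ring. For the closing of the ring, the reaction energy in electronic energy between the separate, relaxed molecules of the two sides at ωB97M-V/def2-TZVP//B3LYP-D3(BJ)/def2-SVP in the gas phase on path 1, -47.2 kcal/mol, is higher than that on path 2, -48.3 kcal/mol.

That brings us back to the opening question, the gap between the two climbs. According to the calculation, the barrier in electronic energy above the separated molecules at ωB97M-V/def2-TZVP//B3LYP-D3(BJ)/def2-SVP in the gas phase of path 2 and that of path 1 lie 0.2 kcal/mol apart, which counts as about the same. On the choice between the two products, path 1 and path 2 lie too close to name a winner.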